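`CC[C:8](C)=[N+:4]=[N-:7].CS[CH:1]=[CH2:2]`

Five atoms make up the ring in which the bonds change at the saddle point: C8, N4 and N7 from `CC[C:8](C)=[N+:4]=[N-:7]`, and C1 and C2 from `CS[CH:1]=[CH2:2]`. C8 carries a methyl and an ethyl group, and N7 is the terminal nitrogen with the formal negative charge. C1 bears the methylthio group, while C2 is the unsubstituted methylene end of the alkene.

What has to happen to reach `CC[C@:8]1(C)[N:4]=[N:7][CH2:2][C@@H:1]1SC`? Two bonds form: C8-C1 forms between the two substituted carbons, and N7-C2 forms at the two termini. As drawn, C8-N4 drops to a single bond and C1-C2 drops to a single bond. N4 and N7 remain joined by a double bond in the product.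

How high does the saddle point lie above the two molecules? To fix the convention: barriers are counted from the separated molecules; unless something else is named they are given in electronic energy, in the gas phase, at B3LYP-D3(BJ)/def2-SVP. The geometries of the saddle point and of the minima on both sides were optimised at that level. For this step the calculation finds a barrier of 11.5 kcal/mol in electronic energy above the separated molecules at B3LYP-D3(BJ)/def2-SVP in the gas phase. Ring closure comes with a reaction energy of -32.8 kcal/mol in electronic energy between the separate, relaxed molecules of the two sides at B3LYP-D3(BJ)/def2-SVP in the gas phase.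

What does a single point with the other basis set give, keeping the same functional? The result is a barrier of 14.5 kcal/mol in electronic energy above the separated molecules at B3LYP-D3(BJ)/def2-TZVP//B3LYP-D3(BJ)/def2-SVP in the gas phase. Against the geometry's own level, going from B3LYP-D3(BJ)/def2-SVP to B3LYP-D3(BJ)/def2-TZVP//B3LYP-D3(BJ)/def2-SVP, in electronic energy in the gas phase, raises the barrier, counted from the separated molecules, by 3.0 kcal/mol. The accompanying value for the whole step is a reaction energy of -28.0 kcal/mol in electronic energy between the separate, relaxed molecules of the two sides at B3LYP-D3(BJ)/def2-TZVP//B3LYP-D3(BJ)/def2-SVP in the gas phase.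

What if the basis set of the geometry is kept and the functional exchanged? Here one obtains a barrier of 11.0 kcal/mol in electronic energy above the separated molecules at PBE0-D3(BJ)/def2-SVP//B3LYP-D3(BJ)/def2-SVP in the gas phase. In this case going from B3LYP-D3(BJ)/def2-SVP to PBE0-D3(BJ)/def2-SVP//B3LYP-D3(BJ)/def2-SVP, in electronic energy in the gas phase, moves the barrier, counted from the separated molecules, by 0.5 kcal/mol, which counts as about the same. The step as a whole has a reaction energy of -40.8 kcal/mol in electronic energy between the separate, relaxed molecules of the two sides at PBE0-D3(BJ)/def2-SVP//B3LYP-D3(BJ)/def2-SVP in the gas phase.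

And where does the remaining level, which differs in both respects, place the saddle point? It yields a barrier of 17.8 kcal/mol in electronic energy above the separated molecules at ωB97X-D/def2-TZVP//B3LYP-D3(BJ)/def2-SVP in the gas phase, with a reaction energy of -35.4 kcal/mol in electronic energy between the separate, relaxed molecules of the two sides at ωB97X-D/def2-TZVP//B3LYP-D3(BJ)/def2-SVP in the gas phase. Set beside the starting value, going from B3LYP-D3(BJ)/def2-SVP to ωB97X-D/def2-TZVP//B3LYP-D3(BJ)/def2-SVP, in electronic energy in the gas phase, raises the barrier, counted from the separated molecules, by 6.3 kcal/mol.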